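Question: for the step `C=[C:4](C)/[N+:8](=N\O)[O-:1]>>C=[C:4](C)[O:1]/[N:8]=N/O`, how far apart do two calculations place the barrier, and what allowance does that give for a next step of its kind?

As drawn, the reacting carbon C4 is the central carbon of an isopropenyl group: it carries a methyl group, is doubly bonded to a methylene end, and has N8 as its third neighbour. N8 carries a formal positive charge and O1, bonded to it, a formal negative charge. N8 is also doubly bonded to a second nitrogen, which carries a hydroxyl group.

Sorted by what happens to the bonds, this step stands with steps that start from one molecule, from a public data set, recomputed alike, in which likewise a carbon-oxygen bond forms and a carbon-nitrogen bond breaks. Membership goes by the changing bonds and by which of them share an atom, not by what else the molecule bears; the largest member has 10 non-hydrogen atoms.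

Reactant and product are open-chain isomers. In the step C4-O1 forms and C4-N8 breaks, so the isopropenyl group passes from N8 to the oxygen on N8. The new carbon-oxygen bond makes O1 the link between C4 and N8, and C4 now bears oxygen where the reactant has nitrogen. N8 and O1 are both formally neutral in the product.

Geometries from B3LYP-D3(BJ)/def2-SVP; on them electronic energies in the gas phase, barriers from the minimum at the reactant end of the path. +1.2 kcal/mol: by so much this step's barrier moves from B3LYP/def2-SVP, 48.4 kcal/mol, to B3LYP-D3(BJ)/def2-SVP, 49.6 kcal/mol. The class's own record, 145 steps computed alike: a median move of +0.8 kcal/mol, eight of ten from +0.2 kcal/mol to +1.2 kcal/mol: this step lies at the upper edge of that span. With the median of the class added, the barrier at B3LYP/def2-SVP met the one at B3LYP-D3(BJ)/def2-SVP within 0.6 kcal/mol in eight of ten or more of the counted steps; the same sum and allowance serve for a next step computed alike. With nothing added this step's barriers at B3LYP/def2-SVP and at B3LYP-D3(BJ)/def2-SVP lie 1.2 kcal/mol apart; adding the median gives 49.2 kcal/mol and leaves 0.4 kcal/mol: within the allowance. The 145 steps counted include this step.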